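In `COC(=O)[C:6]1=[C:4](C2CC2)[CH2:1][N:2]=[N:9][CH2:8]1>>COC(=O)[C:6]([C:4](C1CC1)=[CH2:1])=[CH2:8].[N:2]#[N:9]` two bonds have to be broken, C1-N2 and C8-N9, and no bond between atoms hitherto unconnected has to be made. Every other change is a change of order along a link already drawn. The reactant is a six-membered ring of four carbons and two adjacent nitrogens, with one carbon-carbon double bond and one nitrogen-nitrogen double bond in it. C1 and C8 are its two methylene groups: C1 links N2 to C4, and C8 links N9 to C6. C4 carries the cyclopropyl group and C6 the methyl ester. The two sides of the ring differ as drawn, so C1-N2 and C8-N9 are two different bonds.

Going round from C1, C1-N2 breaks and C1-C4 rises to a double bond. On the other side, C8-N9 breaks and C6-C8 rises to a double bond. C4-C6, the carbon-carbon double bond of the reactant, drops to a single bond. N2-N9 rises to a triple bond, and the two nitrogens depart as `N#N`. What remains is `[CH2:8]=[C:6]([C:4](=[CH2:1])C1CC1)C(=O)OC`, an open chain C1, C4, C6, C8 with a methylene end at each terminus. Its two double bonds flank the single bond C4-C6, and the cyclopropyl ring is the one ring left. What the drawn structures leave open is how high the saddle point between them stands.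

Each number in a solvent rests on single points at the gas-phase geometries, in electronic energy at B3LYP-D3(BJ)/def2-SVP, and is set against the gas phase; the barrier is counted from the minimum at the reactant end of the path; up to 0.5 kcal/mol counts as about the same. For this saddle point the calculation gives a barrier of 10.3 kcal/mol in the gas phase. The ester group stays on C6 and the cyclopropyl group on C4 in the product as drawn. With the conductor-like model, acetonitrile raises the barrier by 2.0 kcal/mol; toluene raises it by 1.1 kcal/mol. With SMD, acetonitrile raises the barrier by 2.9 kcal/mol; toluene raises it by 1.6 kcal/mol. Between the conductor-like model and SMD the barrier differs most for acetonitrile: by 0.9 kcal/mol, SMD's being the higher. By charge is meant the IAO charge. The labelled atoms are the ring atoms as drawn, C1, N2, N9, C8, C6 and C4: C1-N2 and C8-N9 break, C1-C4 and C6-C8 rise to double bonds, N2-N9 rises to a triple bond, and C4-C6 drops to a single bond. At the transition state the labelled atoms bear about as much charge, signs aside, as at the reactant end of the path. Of every 100 steps computed alike whose labelled atoms bear about as much charge, signs aside, at the transition state, acetonitrile in the conductor-like model lowers the barrier in 51, leaves it about the same in 33 and raises it in 16: this step is one of the 16 with the higher barrier; in SMD acetonitrile raises this step's barrier.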